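What the forecaster could see were the drawn structures and the bonds that change; the numbers of the calculation stayed hidden from it. The step as drawn is `O=C/[CH:2]=[CH:4]\[CH2:1][O:3][C:6](C(F)(F)F)=[NH:5]>>O=C[C@@H:2]([NH:5][C:6](C(F)(F)F)=[O:3])[CH:4]=[CH2:1]`. As drawn, from left to right, this step is a [3,3]-sigmatropic rearrangement of an allylic imidate to an amide (the Overman type).

Start with the left-hand structure. C2 carries the aldehyde group and is double-bonded to C4. C4 is joined to C1, C1 to O3, and O3 to C6. C6 carries the trifluoromethyl group and a double bond to N5. Reading across to the right-hand structure, N5-C2 forms and O3-C1 breaks. C6-O3 rises to a double bond and N5-C6 drops to a single bond. C1-C4 rises to a double bond and C4-C2 drops to a single bond.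

The forecaster reasoned that an amide carbon-oxygen double bond would be much stronger than the carbon-nitrogen double bond it replaces, so the step should be clearly exothermic. It reasoned that a strongly exothermic step would shift the transition state toward the reactant side. The forecaster guessed a barrier from that energy release and the intrinsic cost of a six-centre cyclic shift. The forecaster thought the trifluoromethyl group would make O3 a better leaving group. It argued that the aldehyde would make the allyl fragment electron-poor, so the forming bond should stay rather long. The forecaster guessed a distance for each bond, with the forming N5-C2 somewhat longer than the breaking O3-C1. The forecaster concluded that the transition state would be central.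

Now the calculation. Unless something else is named, an energy here is an electronic energy at ωB97M-V/def2-TZVP on geometries from B3LYP-D3(BJ)/def2-SVP in the gas phase and a barrier is counted from the reactant at its lowest located minimum. The overall step comes out with a -15.3 kcal/mol reaction energy between the reactant and the product, each at its lowest located minimum, in electronic energy at ωB97M-V/def2-TZVP//B3LYP-D3(BJ)/def2-SVP in the gas phase.

How high is the climb? Level after level on the same structures (the saddle point and the minima on both sides, from B3LYP-D3(BJ)/def2-SVP), the barrier in electronic energy above the reactant at its lowest located minimum in the gas phase reads 36.0 kcal/mol at B3LYP-D3(BJ)/def2-SVP, 43.4 kcal/mol at M06-2X/6-31G(d), 39.7 kcal/mol at PBE0-D3(BJ)/def2-TZVP, 41.9 kcal/mol at ωB97X-D/6-311+G(d,p) and 41.9 kcal/mol at ωB97M-V/def2-TZVP. The blind forecast of 26.0 kcal/mol for the barrier in electronic energy above the reactant at its lowest located minimum at ωB97M-V/def2-TZVP//B3LYP-D3(BJ)/def2-SVP in the gas phase was 15.9 kcal/mol too low.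

Next, the geometry of the saddle point, where the reacting atoms form a ring of six atoms in a chair. Two lengths frame the new bond: N5-C2 measuring 1.44 Å at the product end of the path and N5-C2 measuring 2.17 Å at the transition state. For this bond, the forecast of 2.25 Å for N5-C2 was 0.08 Å too long, which counts as a hit.

The bond that breaks starts with O3-C1 measuring 1.44 Å at the reactant end of the path, and next comes O3-C1 measuring 2.01 Å at the transition state. The forecast of 2.00 Å for O3-C1 was 0.01 Å too short, which counts as a hit.

How far has each bond come? The charges are IAO charges and the bond orders are of Wiberg's kind, in the IAO basis, at B3LYP-D3(BJ)/def2-SVP. The two bonds at the heart of the step carry a bond order of 0.31 for N5-C2 at the transition state and a bond order of 0.35 for O3-C1. Elsewhere in the ring stand a bond order of 1.42 for C6-O3 and a bond order of 1.43 for C1-C4. Beside them stand a bond order of 1.51 for N5-C6 and a bond order of 1.44 for C4-C2.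

As a share of the whole change, N5-C2 stands at 31% of its change in bond order, and O3-C1 stands at 61% of its change in bond order. Put side by side, O3-C1 is further along than N5-C2 at the transition state. Following the whole path, along the path O3-C1 changes before N5-C2. The path has a single stage. On average the two forming and breaking bonds stand at 46% of their change in bond order at the transition state. On the overall look of the saddle point, the blind forecast that the transition state would be central holds: this is a central transition state.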